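Bonds to make and break, by label, in `CCC(=O)C[CH2:9][C:7](C)(C)[S@@:5](C)=[O:6]>>CCC(=O)C[CH:9]=[C:7](C)C.C[S:5][OH:6]`: H9-O6 forms, H9-C9 and C7-S5 break. The step drawn here, read from left to right, is a sulfoxide syn elimination.

The starting molecule is a ketone with an ethyl group on one side of the carbonyl carbon and, on the other, a chain that ends at the sulfoxide. One methylene separates the carbonyl carbon from C9. C9 is a methylene carbon too: it carries H9 and one further hydrogen, and it is joined to C7. C7 carries two methyl groups besides C9 and S5. S5 is a stereocentre as drawn, and it holds C7, a methyl group and O6, with a double bond drawn to O6. On the product side, S5-O6 drops to a single bond, and C9-C7 rises to a double bond, which leaves C9 with one hydrogen and makes the first product an alkene ketone. The second product is a neutral sulfur compound, with S5 between its methyl group and O6, and the former H9 on O6.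

The structures are the gas-phase ones throughout, and a solvent model is laid on them in single-point calculations; every barrier here is an electronic energy at B3LYP-D3(BJ)/def2-SVP; every barrier is taken from the reactant at its lowest located minimum. From a conductor-like polarizable continuum model of acetonitrile to the SMD (solvation model based on density) continuum model of acetonitrile this step's barrier goes from 24.6 kcal/mol to 23.9 kcal/mol; the shift with the change of model is -0.7 kcal/mol. In the class as counted, 96 steps, the shift of the barrier has -0.8 kcal/mol as its median and -1.0 kcal/mol to -0.4 kcal/mol as the span of eight in ten; this step is one of the counted; it lies within that span. When a further step of the class is taken up, to get the barrier in the SMD model of acetonitrile, take 0.8 kcal/mol off the one in the conductor-like model of acetonitrile; the margin on that is 0.4 kcal/mol, the span's greatest distance from the median; the margin is on the shift alone, not on how true either model is. This step's barrier by the rule is 24.6 kcal/mol less 0.8 kcal/mol, which is 23.8 kcal/mol; the calculation in the SMD model of acetonitrile gives 23.9 kcal/mol, a distance of 0.1 kcal/mol, inside the margin; without the 0.8 kcal/mol of the rule the gap is 0.7 kcal/mol. On the same geometries the more reliable ωB97M-V/def2-TZVP puts this step's gas-phase barrier 11.7 kcal/mol higher than B3LYP-D3(BJ)/def2-SVP does.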